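In `[CH:3]#[N+:2][CH2-:9].CCC[C:1]#[C:7]C>>CCC[C:1]1=[C:7](C)[CH2:9][N:2]=[CH:3]1`, which bonds have to be made and broken?

Take it from the atoms, one at a time. Two bonds have to be made, C3-C1 and C9-C7. No whole bond has to be broken: C1-C7, a triple bond in `CC#CCCC`, drops to a double bond, and so does the triple bond C3-N2. In `[CH:3]#[N+:2][CH2-:9]`, C3 carries one hydrogen and a triple bond to N2, N2 bears the formal plus charge, and C9, a methylene end with the formal minus charge, is bonded to N2. In `CCC[C:1]#[C:7]C`, C1 carries the propyl chain and C7 the methyl group. The chain C3, N2, C9 has three atoms, and its two carbon ends are the atoms that take up C1 and C7. C3 goes to C1 and C9 to C7, so the propyl chain ends up on the ring carbon next to C3 and the methyl group on the ring carbon next to C9. The product `CCCC1=C(C)CN=C1` holds a five-membered ring.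

As drawn, from left to right, this step is a 1,3-dipolar cycloaddition of a nitrile ylide to an alkyne.

The drawing gives no energies, so we follow the path from the reactant end toward the product end. What follows is electronic energy at B3LYP-D3(BJ)/def2-SVP in the gas phase wherever nothing else is named, with each barrier counted from the complex of the two partners. Bond orders are Wiberg bond orders in the IAO basis and charges are IAO charges.

Keep your eye on the pairs C3 and C1, C9 and C7: At 1% of the stretch of the path in which the bonds change the electronic energy at B3LYP-D3(BJ)/def2-SVP in the gas phase is 11.0 kcal/mol above the complex of the two partners, with C3-C1 at 2.71 Å (bond order 0.06), C9-C7 at 2.74 Å (0.05).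

Where along this stretch does the transition state lie? The transition state comes at 26% of the stretch of the path in which the bonds change. And how far have the bond changes come there? Judged by how far the bond changes have come at the transition state, 20% on average (under 40% early, over 60% late), the transition state is early; the per cent of the stretch says where it lies on the way, which is another measure. Which of C3-C1 and C9-C7 has come further at that point? C9-C7 and C3-C1 are about equally far along at the transition state. How high is the transition state? The calculation gives a 15.3 kcal/mol barrier in electronic energy above the complex of the two partners at B3LYP-D3(BJ)/def2-SVP in the gas phase. Beside it stands a 16.4 kcal/mol barrier in electronic energy above the complex of the two partners at ωB97M-V/def2-TZVP//B3LYP-D3(BJ)/def2-SVP in the gas phase.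

Now the two new bonds, C3-C1 and C9-C7. Do they change one after the other, or in one go? Along the path C9-C7 and C3-C1 change together. The path has a single stage. Each bond has its own midpoint: C3-C1 is half changed at 51% of the stretch of the path in which the bonds change, and C9-C7 is half changed at 47% of that stretch.

Now go on along the path to the same pairs of atoms, C3 and C1, C9 and C7: At 48% of the stretch of the path in which the bonds change the electronic energy at B3LYP-D3(BJ)/def2-SVP in the gas phase is 6.6 kcal/mol above the complex of the two partners, with C3-C1 at 2.20 Å (bond order 0.50), C9-C7 at 2.18 Å (0.53).

The point at 48% of that stretch is not the path's end: its energy stands 90.8 kcal/mol above the minimum at the product end of the path. The step as a whole has a reaction energy in electronic energy between the minima at the two ends of the path at B3LYP-D3(BJ)/def2-SVP in the gas phase that comes to -84.2 kcal/mol.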